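The forecaster reasoned from its first look at `CC(=O)OC[CH2:4][C:2](=[O:8])[N-:1][Br:9]>>CC(=O)OC[CH2:4][N:1]=[C:2]=[O:8].[Br-:9]` that the lone pair on N1 should push out bromide.

The step drawn here, read from left to right, is a Hofmann rearrangement of an N-haloamide anion to an isocyanate and a halide ion.

As drawn, C4 is bonded to the carbonyl carbon C2 on the left and to N1 on the right. One bond forms, C4-N1, and two break, C4-C2 and N1-Br9. The bromine leaves as bromide, and O8 stays on C2.

What should move once the bromide starts to leave? The forecaster reasoned that N1 would turn electron-poor as the bromide left. It expected C4 to slide over from C2 to N1 in response. The forecaster pictured C4 at the transition state roughly midway between its old and new partners.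

What should that transition state look like in detail? The forecaster expected C4-C2 to be stretched well beyond a normal single bond. It expected C4-N1 to be the longer of the two, since the carbon would not yet have settled onto nitrogen. The forecaster judged that neither the reactant geometry nor the product geometry would dominate, and it concluded that the transition state should be central.

And what should the energy be? The forecaster reasoned that the anionic nitrogen would be a strong driving force and that bromide would be a good leaving group. It expected both to ease the climb. It expected the remote ester to slow the migration only slightly.

Now the calculation, beginning with the bond that breaks at C4. The migrating carbon starts from a C4-C2 distance of 1.54 Å at the reactant end of the path. The optimised saddle point has a C4-C2 distance of 1.75 Å at the transition state. The forecast of 1.95 Å for C4-C2 is 0.20 Å longer than the calculated value.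

The bond to nitrogen is the second question. In the calculation it comes to a C4-N1 distance of 1.44 Å at the product end of the path, and the transition state carries a C4-N1 distance of 2.06 Å at the transition state. The forecast of 2.10 Å for C4-N1 is 0.04 Å longer than the calculated value and counts as a hit.

The third bond is the one to bromine. The computed path takes N1-Br9 from an N1-Br9 distance of 1.96 Å at the reactant end of the path to an N1-Br9 distance of 2.61 Å at the transition state.

How far has each bond come at the saddle point? Bond orders are Wiberg bond orders in the IAO basis and charges are IAO charges, at B3LYP-D3(BJ)/ma-def2-SVP (with p functions on hydrogen). The optimised structure has a bond order of 0.30 for C4-N1 at the transition state, a bond order of 0.55 for C4-C2 and a bond order of 0.29 for N1-Br9. C4-N1 has covered 29% of the way to its product bond order, and C4-C2 has covered 41% of the way to its product bond order. N1-Br9 has covered 69% of the way to its product bond order. On average the three forming and breaking bonds stand at 46% of their change in bond order. The blind forecast that the transition state would be central holds: this is a central transition state.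

What is the sequence along the path? Along the path N1-Br9 changes before C4-N1, and at the transition state, C4-C2 is less advanced than N1-Br9. The path has a single stage.

Where does the charge go? The departing atom shows Br9 with a charge of -0.10 e at the reactant end of the path and Br9 with a charge of -0.74 e at the transition state.

That leaves the energy. What follows is electronic energy at ωB97M-V/def2-TZVP on geometries from B3LYP-D3(BJ)/ma-def2-SVP (with p functions on hydrogen) in a conductor-like polarizable continuum model of water wherever nothing else is named, with each barrier counted from the minimum at the reactant end of the path; the geometries were optimised in that medium too. The two ends of the path stand apart by a reaction energy in electronic energy between the minima at the two ends of the path at ωB97M-V/def2-TZVP//B3LYP-D3(BJ)/ma-def2-SVP (with p functions on hydrogen) in a conductor-like polarizable continuum model of water that comes to -41.2 kcal/mol.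

How high is the saddle point? With the saddle point and the minima on both sides kept as optimised at B3LYP-D3(BJ)/ma-def2-SVP (with p functions on hydrogen), the barrier in electronic energy above the minimum at the reactant end of the path in a conductor-like polarizable continuum model of water comes to 17.7 kcal/mol at B3LYP-D3(BJ)/ma-def2-SVP (with p functions on hydrogen), 16.2 kcal/mol at B3LYP-D3(BJ)/def2-TZVP, 19.9 kcal/mol at M06-2X/def2-TZVP, 19.2 kcal/mol at PBE0-D3(BJ)/def2-TZVP and 20.3 kcal/mol at ωB97M-V/def2-TZVP. The blind forecast of 24.0 kcal/mol for the barrier in electronic energy above the minimum at the reactant end of the path at ωB97M-V/def2-TZVP//B3LYP-D3(BJ)/ma-def2-SVP (with p functions on hydrogen) in a conductor-like polarizable continuum model of water lies 3.7 kcal/mol over the calculated value.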